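`C[C:5]#[N+:1][CH2-:9].COc1cccc([C:3]#[C:2]C)c1>>COc1cccc([C:3]2=[C:2](C)[CH2:9][N:1]=[C:5]2C)c1`

`[CH:5]#[N+:1][CH2-:9].COc1cccc([C:3]#[C:2]C)c1>>COc1cccc([C:3]2=[C:2](C)[CH2:9][N:1]=[CH:5]2)c1`

As drawn, from left to right, either reaction is a 1,3-dipolar cycloaddition of a nitrile ylide to an alkyne.

The single change between the two structures lies in the nitrile ylide: in the methyl member C5 carries a methyl group, and in the hydrogen member the same atom carries a hydrogen. Each ylide has a reacting chain of three atoms, C5, N1 and C9, with a carbon-nitrogen triple bond at one end, a formal positive charge on N1 and a formal negative charge on the methylene end, C9. The alkyne partner is one and the same molecule in both reactions. Its triple bond is C3-C2: C3 bears a benzene ring with a methoxy group meta to the alkyne, and C2 bears a methyl group. That methyl group on C2 belongs to both members and is separate from the group that varies. In both reactions two bonds form: C5-C3, at the aryl-bearing alkyne carbon, and C9-C2, at the methyl-bearing alkyne carbon. No bond breaks as drawn. C3-C2 is a double bond in the product, and the carbon-nitrogen triple bond of the ylide is a double bond there too. The varied group sits directly on an atom that gains a bond. Each product holds a neutral five-membered ring with one nitrogen atom. The ring runs through C5, C3, C2, C9 and N1, with C9 as a ring methylene and the aryl group on C3.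

One set of geometries, from the gas phase, serves both media; either member's barrier starts from the separated molecules; which barrier is the lower is said only for gaps over 1.0 kcal/mol; the kind of energy and the level stay the same throughout: electronic energy, at B3LYP-D3(BJ)/def2-SVP. For the methyl member the barrier in the gas phase is 6.5 kcal/mol, for the hydrogen member it is 10.0 kcal/mol; the methyl member's is the lower by 3.5 kcal/mol. The methyl member comes to a barrier of 8.4 kcal/mol in a conductor-like polarizable continuum model of acetonitrile, the hydrogen member to one of 11.7 kcal/mol; the gap is 3.3 kcal/mol, and the lower barrier is the methyl member's. Set against the gas phase, the conductor-like model of acetonitrile moves the methyl member's barrier by +1.9 kcal/mol and the hydrogen member's by +1.7 kcal/mol; taken as the hydrogen member's barrier less the methyl member's, the gap is +3.5 kcal/mol in the gas phase and +3.3 kcal/mol in the conductor-like model of acetonitrile, a move of 0.2 kcal/mol. Over 242 counted pairs, made of 245 reactions of this class, a barrier's move has a median size of 1.8 kcal/mol, a gap's move one of 0.4 kcal/mol, and eight of ten gaps move by no more than 0.8 kcal/mol; the order that is called in the gas phase, in 167 pairs, stands in the conductor-like model of acetonitrile in 154, is turned round in none and is too close to call in 13; this pair is one of those counted. For a further pair of this class, what the gap is in the gas phase serves as the estimate in the conductor-like model of acetonitrile, and eight of ten stay within 0.8 kcal/mol of that; against a gap's 0.4 kcal/mol, a barrier's own median move is 1.8 kcal/mol: twice as much or more; what is counted is what the change of medium does to a pair's gap, not the error of the continuum model. This pair's own move of the gap, 0.2 kcal/mol, lies within the 0.8 kcal/mol that covers eight cases of ten; the pair's order holds: the methyl member has the lower barrier in the gas phase and in the conductor-like model of acetonitrile.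

How often such an estimate holds was counted on some computed cases of the class; for further cases it may hold less often.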